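In `C=[C:6]=[O:3].O=[C:9]=[C:5](Cl)Cl>>C=[C:6]1[O:3][C:9](=O)[C:5]1(Cl)Cl`, two chlorine atoms sit on C5, and C5 is doubly bonded to its neighbour C9, the central carbon of dichloroketene, which carries a doubly bonded oxygen atom. The other molecule is the parent ketene, in which a methylene group is doubly bonded to the central carbon C6, and C6 is doubly bonded to the oxygen atom O3. Two bonds form between the molecules: C5-C6 joins the chlorine-bearing carbon to the central carbon of ketene, and C9-O3 joins the central carbon of dichloroketene to the ketene oxygen. At the same two molecules, C5-C9 drops to a single bond and C6-O3 drops to a single bond. The product contains a new four-membered ring of three carbon atoms and one oxygen atom. In that ring, C6 bears a double bond to the methylene carbon outside the ring, O3 links C6 to the carbonyl carbon C9, and C5 bears both chlorine atoms.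

Of this reaction's class 45 reactions are computed by us and summarised on a card (the numbers of one class's reactions, counted together); each is, as drawn, a [2+2] cycloaddition of two ketenes to a 4-alkylidene beta-lactone (the diketene type); they all pair ketene or a monosubstituted ketene with a disubstituted ketene. A barrier counts from the separated molecules; all energies are electronic, at ωB97M-V/def2-TZVP//B3LYP-D3(BJ)/def2-SVP in the gas phase. From 9.6 kcal/mol to 21.5 kcal/mol run the middle eight tenths of the card's barriers; the median of all is 16.0 kcal/mol. Estimating each member by the median of all the others gives a mean absolute error of 3.7 kcal/mol, and 33% of the members come out within two kcal/mol. The card's estimate for this reaction, made without it, comes to 15.9 kcal/mol. Calculated, this reaction's barrier is 25.4 kcal/mol. This reaction's barrier falls over the upper end of the span of eight of ten of the card's barriers. The estimate missed by 9.5 kcal/mol, too low; that is larger than the card's mean error of 3.7 kcal/mol. At the saddle point, eight of ten of the card's reactions show C5-C6 at 1.63 Å to 2.05 Å; estimate 1.90 Å, calculation 1.77 Å; eight of ten of the card's reactions show C9-O3 at 2.18 Å to 2.53 Å; estimate 2.41 Å, calculation 2.53 Å.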